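`Cl[C:5]#[N+:3][N-:7]c1ccccc1.OC[C:8]#[CH:9]>>OC[c:8]1[c:5](Cl)[n:3][n:7](-c2ccccc2)[cH:9]1`

`Cl[C:5]#[N+:3][N-:7]c1ccccc1.CC[C:8]#[CH:9]>>CC[c:8]1[c:5](Cl)[n:3][n:7](-c2ccccc2)[cH:9]1`

One class holds both reactions shown: taken from left to right as drawn, either one is a 1,3-dipolar cycloaddition of a nitrile imine to an alkyne.

The single change between the two structures is the group on C8: a hydroxymethyl group in the hydroxymethyl member, an ethyl group in the ethyl member. On the left-hand side of each reaction stand two separate molecules. One, the same in both members, is the chain C5, N3, N7, with chlorine on C5, a phenyl ring on N7, a triple bond C5-N3, a positive formal charge on N3 and a negative one on N7. The other is a terminal alkyne, its triple bond C8-C9 carrying a hydrogen on C9 and the varied group on C8. The right-hand side of each reaction is a single molecule, a pyrazole with the five-membered ring C5, N3, N7, C9, C8. Two bonds are new there, C5-C8 and N7-C9, and they close this ring. The triple bonds C5-N3 and C8-C9 are gone, and each of these pairs of atoms stays joined as neighbours in the ring. The formal charges on N3 and N7 are absent as well. The varied group sits directly on C8, an atom whose bonds change: on the left on an alkyne carbon, on the right on the ring carbon between C5 and C9.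

Only the level changes; the reaction energies stay electronic and in the gas phase; the structures of reactants and products were optimised once, at B3LYP-D3(BJ)/def2-SVP, and both levels use them; a difference of 1.0 kcal/mol or less is too close to call; above that, the lower reaction energy is the more negative or less positive one; both reaction energies are defined alike: the difference between the separate, relaxed molecules of the two sides, with the left-hand side subtracted. At M06-2X/def2-TZVP the reaction energy of the hydroxymethyl member is -113.8 kcal/mol and that of the ethyl member -111.9 kcal/mol, so that the hydroxymethyl member lies 1.9 kcal/mol lower. The reaction energies at ωB97M-V/def2-TZVP are -117.7 kcal/mol (the hydroxymethyl member) and -116.1 kcal/mol (the ethyl member); the difference comes to 1.6 kcal/mol, and the lower value belongs to the hydroxymethyl member. Run the ethyl member's reaction forwards and the hydroxymethyl member's backwards, on paper: the energy of that exchange is the ethyl member's reaction energy less the hydroxymethyl member's. Putting ωB97M-V/def2-TZVP in place of M06-2X/def2-TZVP shifts the hydroxymethyl member's reaction energy by -3.9 kcal/mol and the ethyl member's by -4.2 kcal/mol; the difference between the two changes by 0.3 kcal/mol, from +1.9 kcal/mol to +1.6 kcal/mol. For 114 pairs from 136 reactions of the class, the median sizes are 4.3 kcal/mol for the shift of a reaction energy and 0.3 kcal/mol for the change of a difference; in eight pairs out of ten the change stays at 0.6 kcal/mol or less; for the 89 pairs that can be ranked at M06-2X/def2-TZVP, the ranking at ωB97M-V/def2-TZVP is the same in 85, reversed in none and too close to call in 4; this pair is part of that count. For one more pair from the class, take the difference at ωB97M-V/def2-TZVP to be its value at M06-2X/def2-TZVP: within 0.6 kcal/mol of that value eight times out of ten; the lower member stays the lower in 85 of 89 pairs that can be ranked; the 0.3 kcal/mol of a difference compares with 4.3 kcal/mol for a reaction energy on its own: at least double; the 0.6 kcal/mol reflects how the differences scatter, not how accurate either level is. In this pair the difference changes by 0.3 kcal/mol, within the rule's 0.6 kcal/mol; at M06-2X/def2-TZVP as at ωB97M-V/def2-TZVP, the lower reaction energy belongs to the hydroxymethyl member.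

How often such an estimate holds was counted on some computed cases of the class; for further cases it may hold less often.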